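Start with what sits on the reacting atoms. In the dipole `Cl[C:4]#[N+:6][O-:5]` the carbon C4 carries a chlorine and is joined through N6 to the terminal oxygen O5. In the quinone `O=C1C=C(F)C(=O)[CH:7]=[CH:9]1` both C7 and C9 are ring carbons bearing one hydrogen, and each is attached to a carbonyl carbon. The fluorine stands on the other double bond of the ring, next to the carbonyl group that C7 is attached to. On the way to `O=C1C=C(F)C(=O)[C@@H:7]2[O:5][N:6]=[C:4](Cl)[C@H:9]12` C4-C9 forms and O5-C7 forms. The reacting atoms make a ring of five atoms at the transition state, and the new heterocycle shares C7 and C9 with the carbocycle.

How high should the climb be? The forecaster reasoned that the two flanking carbonyl groups make the C7 and C9 double bond ready to accept the carbon end of the dipole. It thought that the chlorine and the remote fluorine would narrow the frontier gap further. The forecaster judged the dipole a reactive one, and it expected an easier climb than on a plain alkene. For the reaction energy, the forecaster argued that two pi bonds are traded for two sigma bonds, which should release plenty of energy. It expected the lost conjugation of the enedione and the ring fusion to take some of that back.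

Now the numbers need a convention: unless something else is named, an energy here is an electronic energy at ωB97M-V/def2-TZVP on geometries from B3LYP-D3(BJ)/def2-SVP in the gas phase, and a barrier is counted from the separated molecules. For this saddle point the calculation finds a 5.9 kcal/mol barrier in electronic energy above the separated molecules at ωB97M-V/def2-TZVP//B3LYP-D3(BJ)/def2-SVP in the gas phase. On the height of the climb, the blind forecast of 9.0 kcal/mol for the barrier in electronic energy above the separated molecules at ωB97M-V/def2-TZVP//B3LYP-D3(BJ)/def2-SVP in the gas phase lies 3.1 kcal/mol over the calculated value. The product side comes out at a -50.4 kcal/mol reaction energy in electronic energy between the separate, relaxed molecules of the two sides at ωB97M-V/def2-TZVP//B3LYP-D3(BJ)/def2-SVP in the gas phase. The blind forecast of -34.0 kcal/mol for the reaction energy in electronic energy between the separate, relaxed molecules of the two sides at ωB97M-V/def2-TZVP//B3LYP-D3(BJ)/def2-SVP in the gas phase lies 16.4 kcal/mol over the calculated value.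

The same saddle point can be quoted with other numbers once the method is changed on fixed geometries: the barrier in electronic energy above the separated molecules in the gas phase, always with the saddle point and the minima on both sides as optimised at B3LYP-D3(BJ)/def2-SVP, comes to 0.9 kcal/mol at B3LYP-D3(BJ)/def2-SVP, 7.2 kcal/mol at B3LYP/6-31G(d), 1.2 kcal/mol at PBE0-D3(BJ)/def2-SVP, 5.7 kcal/mol at ωB97X-D/def2-SVP and 5.9 kcal/mol at ωB97M-V/def2-TZVP. Read as shifts, set against B3LYP-D3(BJ)/def2-SVP, B3LYP/6-31G(d)//B3LYP-D3(BJ)/def2-SVP raises the barrier, counted from the separated molecules, by 6.2 kcal/mol, both in electronic energy in the gas phase. Next, set against B3LYP-D3(BJ)/def2-SVP, PBE0-D3(BJ)/def2-SVP//B3LYP-D3(BJ)/def2-SVP moves the barrier, counted from the separated molecules, by 0.3 kcal/mol, which counts as about the same, both in electronic energy in the gas phase. Then set against B3LYP-D3(BJ)/def2-SVP, ωB97X-D/def2-SVP//B3LYP-D3(BJ)/def2-SVP raises the barrier, counted from the separated molecules, by 4.7 kcal/mol, both in electronic energy in the gas phase.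

Solvent models come last. For acetonitrile, going from the gas phase to a conductor-like polarizable continuum model of acetonitrile at B3LYP-D3(BJ)/def2-SVP, in electronic energy, raises the barrier, counted from the separated molecules, by 1.3 kcal/mol, while going from the gas phase to the SMD (solvation model based on density) continuum model of acetonitrile at B3LYP-D3(BJ)/def2-SVP, in electronic energy, moves the barrier, counted from the separated molecules, by 0.9 kcal/mol, which counts as about the same. For toluene, going from the gas phase to a conductor-like polarizable continuum model of toluene at B3LYP-D3(BJ)/def2-SVP, in electronic energy, moves the barrier, counted from the separated molecules, by 0.7 kcal/mol, which counts as about the same, and going from the gas phase to the SMD (solvation model based on density) continuum model of toluene at B3LYP-D3(BJ)/def2-SVP, in electronic energy, raises the barrier, counted from the separated molecules, by 1.2 kcal/mol.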